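Question: for the cycloaddition of `Br[c:4]1[cH:1][cH:2][cH:9]o1` with `[CH2:5]=[CH:7]/C(N)=[O+]/[B-](F)(F)F`, follow the two new carbon-carbon bonds along the reaction path and state how high the barrier is.

The bonds change in a ring of six atoms: C4, C1, C2 and C9 of the bromofuran, and C7 and C5 of the acrylamide whose oxygen carries the trifluoroborate group. With labels the reaction is `Br[c:4]1o[cH:9][cH:2][cH:1]1.N/C(=[O+]\[B-](F)(F)F)[CH:7]=[CH2:5]>>N/C(=[O+]\[B-](F)(F)F)[C@H:7]1[C@H:9]2O[C@:4](Br)([CH:1]=[CH:2]2)[CH2:5]1`. C4 is the ring carbon that bears bromine, and C9 is the other carbon next to the ring oxygen. C5 is the methylene end of the alkene, and C7 is the carbon joined to the amide carbon. Two bonds form, C4-C5 and C9-C7. C4-C1 drops to a single bond, C2-C9 drops to a single bond, and C5-C7 drops to a single bond, while C1-C2 rises to a double bond. The product `N/C(=[O+]\[B-](F)(F)F)[C@@H:7]1[CH2:5][C@@:4]2(Br)[CH:1]=[CH:2][C@@H:9]1O2` is a bicycle in which the former furan oxygen bridges C4 and C9. The transition state treated here is the exo one, with the acrylamide s-cis and boron anti.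

Three things are open. Do the two new bonds close side by side, or one after the other? Where on the path does the transition state lie? How high is the climb?

Two conventions come ahead of any number. On the energies, what follows is electronic energy at B3LYP-D3(BJ)/def2-SVP in the gas phase wherever nothing else is named, with each barrier counted from the complex of the two partners. On the electronic descriptors, charges are IAO charges and bond orders are Wiberg bond orders in the IAO basis.

The place to look on the reactant side of the summit is the pair of gaps between the two molecules, one at the bromine-bearing carbon and one at C9. In the calculation, 27% into the stretch of the path in which the bonds change, the electronic energy at B3LYP-D3(BJ)/def2-SVP in the gas phase stands at 14.1 kcal/mol above the complex of the two partners; C4-C5 is 2.21 Å long (bond order 0.23), C9-C7 is 2.68 Å long (0.09).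

The next thing to ask is where the summit stands. According to the computed path, the transition state lies at 47% of the stretch of the path in which the bonds change. The climb to it comes out as a 20.0 kcal/mol barrier in electronic energy above the complex of the two partners at B3LYP-D3(BJ)/def2-SVP in the gas phase. A single-point energy on the same geometry yields a 22.4 kcal/mol barrier in electronic energy above the complex of the two partners at ωB97M-V/def2-TZVP//B3LYP-D3(BJ)/def2-SVP in the gas phase.

Beyond the summit the same two distances are the ones to watch, now with the question of what remains to be closed at C9. On the product side, 74% into the stretch of the path in which the bonds change, the electronic energy at B3LYP-D3(BJ)/def2-SVP in the gas phase stands at 15.4 kcal/mol above the complex of the two partners; C4-C5 is 1.62 Å long (bond order 0.87), C9-C7 is 2.15 Å long (0.51).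

What remains is the sequence of the two closures, and the bond orders followed over the whole stretch settle it: along the path C9-C7 lags behind C4-C5.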